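In `N[C:1](=O)/[C:7]([NH2:4])=[CH:2]/O` the carbon C7 carries three things: the amino nitrogen N4, the carbonyl carbon C1 of a carboxamide group, and a double bond to C2. C2 in turn bears a hydroxyl group and one hydrogen. In the product `N[C:1](=O)[CH:2](O)[C-:7]=[NH2+:4]` the carboxamide group stands on C2, next to the hydroxyl group, and C7 keeps only N4 and C2 as neighbours. As drawn, C7 then has a negative formal charge and N4 a positive one. Two bonds must change place: C1-C2 forms and C1-C7 breaks. C7-C2 drops to a single bond, and C7-N4 rises to a double bond. The reacting atoms C1, C2 and C7 make up a ring of three atoms at the transition state, so the carboxamide carbon moves across from one alkene carbon to its neighbour.

The forecaster pictured the product as a carbene at C7 that the lone pair of N4 would support. It reasoned that the backward shift of a group onto such a carbon should cost next to nothing, so that the forward barrier should lie only slightly above the energy of the product. The forecaster judged that the product would stand steeply above the conjugated reactant, and it expected the barrier to follow from that. The forecaster inferred that the transition state would look like the carbene and would therefore be late. It thought that C1 would already be bridged and largely bound to C2 while C1-C7 was still being given up, so that the new bond would change earlier. The forecaster expected no intermediate and no shoulder, just one continuous stage.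

Now the path itself, from the reactant end. For the energies, the level is B3LYP-D3(BJ)/def2-SVP in the gas phase and the energies are given in electronic energy, unless something else is named; a barrier is counted from the minimum at the reactant end of the path. For the bonds, the bond orders are of Wiberg's kind, in the IAO basis. The thing to look at is the position of C1 between its two partners. In the opening part of the stretch, at 26% of the stretch of the path in which the bonds change the electronic energy at B3LYP-D3(BJ)/def2-SVP in the gas phase is 37.1 kcal/mol above the minimum at the reactant end of the path, with C1-C2 at 2.12 Å (bond order 0.10), C1-C7 at 1.56 Å (0.90). Where does the top of the path lie? The calculation places it as follows: the transition state lies at 65% of the stretch of the path in which the bonds change. Both bonds of C1 can be judged there, and C1-C7 and C1-C2 are about equally far along at the transition state. On the position of the saddle point: the blind forecast that the transition state would be late does not hold: judged by how far the bond changes have come, the transition state is central. The bonds can also be followed singly. For the bond being made, C1-C2 is half changed at 64% of the stretch of the path in which the bonds change. For the bond being given up, C1-C7 is half changed at 61% of that stretch. On the sequence: the blind forecast that C1-C2 would change before C1-C7 along the path stays open: the calculation does not settle it.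

How high is the top? The calculation gives a barrier of 60.6 kcal/mol in electronic energy above the minimum at the reactant end of the path at B3LYP-D3(BJ)/def2-SVP in the gas phase. An energy at a second level on the same geometry gives a barrier of 59.0 kcal/mol in electronic energy above the minimum at the reactant end of the path at ωB97M-V/def2-TZVP//B3LYP-D3(BJ)/def2-SVP in the gas phase. On the height: the blind forecast of 60.0 kcal/mol for the barrier in electronic energy above the minimum at the reactant end of the path at B3LYP-D3(BJ)/def2-SVP in the gas phase came out 0.6 kcal/mol too low, which counts as a hit.

Beyond the top, the same two distances of C1 are the ones to watch, now close to the product end. There, at 97% of the stretch of the path in which the bonds change the electronic energy at B3LYP-D3(BJ)/def2-SVP in the gas phase is 47.2 kcal/mol above the minimum at the reactant end of the path, with C1-C2 at 1.60 Å (bond order 0.84), C1-C7 at 2.21 Å (0.07). At this level, then, the top lies further above the product, and the backward shift costs more, than the forecaster expected. On the course of the path as a whole: the blind forecast that the path would run in one stage holds: the path has a single stage.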